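What happens to the barrier of this ring closure when the bromine on the diene is replaced by a tert-butyl group?

Let us begin with the drawing of the bromo member: `Br[C:1]([CH:4]=[CH2:2])=[CH2:7].C[C:6]#[C:5]C#N>>C[C:6]1=[C:5](C#N)[CH2:7][C:1](Br)=[CH:4][CH2:2]1`. The bromine sits on C1, and C1 is joined to C7, one end of the diene. The other end is C2, linked to C1 through C4. On the alkyne, C6 carries the methyl group and C5 carries the cyano group. Two new bonds form, C2-C6 and C7-C5, and the reacting atoms make a ring of six atoms at the transition state. In the product C4-C1 rises to a double bond. C1-C7 drops to a single bond, C2-C4 drops to a single bond, and C5-C6 drops from a triple to a double bond.

The tert-butyl member has the diene `[CH2:2]=[CH:4][C:1](=[CH2:7])C(C)(C)C` and the same alkyne. The one change stands on C1, an atom outside both new bonds and next to C7, an atom of one of them.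

Here is what one would expect from the structures alone. The forecaster reasoned that the alkyne would be the electron-poor partner, so a richer diene should have a lower barrier. It expected the tert-butyl group to be a mild donor and bromine to leave the diene slightly poorer. The forecaster thought that the tert-butyl group would also push the diene toward the folded shape the ring closure needs. The forecaster expected a penalty from the tert-butyl group standing near the arriving cyano group, but it judged that penalty to be the smaller effect. The forecaster concluded that the tert-butyl member would have the lower barrier, and it guessed a definite size for the gap.

The setting, unless another is named: electronic energy, ωB97M-V/def2-TZVP//B3LYP-D3(BJ)/def2-SVP, the gas phase, with a barrier measured from the separated molecules. On the direction of the effect, the blind forecast that the tert-butyl member would have the lower barrier holds: the barrier in electronic energy above the separated molecules at ωB97M-V/def2-TZVP//B3LYP-D3(BJ)/def2-SVP in the gas phase for the tert-butyl member, 19.7 kcal/mol, is lower than that for the bromo member, 23.3 kcal/mol. The blind forecast of 1.5 kcal/mol for the gap by which the tert-butyl member would lie below the other, both barriers taken in electronic energy above the separated molecules at ωB97M-V/def2-TZVP//B3LYP-D3(BJ)/def2-SVP in the gas phase, came out 2.1 kcal/mol too small. As one figure for the pair, the barrier in electronic energy above the separated molecules at ωB97M-V/def2-TZVP//B3LYP-D3(BJ)/def2-SVP in the gas phase of the bromo member lies 3.6 kcal/mol above that of the tert-butyl member.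

Now we can look at the two transition states. By bond order is meant the Wiberg bond order in the IAO basis, by charge the IAO charge, at B3LYP-D3(BJ)/def2-SVP. The group stands on C1, next to C7. The next bond to ask about is C7-C5, and then C2-C6 at the other end of the diene. In the optimised structures, C7-C5 at the transition state of the bromo member, 2.39 Å, is longer than C2-C6, 2.22 Å. Turning to the other diene, C2-C6 at the transition state of the tert-butyl member, 2.20 Å, is shorter than C7-C5, 2.39 Å. Set against each other, the two members are about the same in the C2-C6 distance, the C7-C5 distance, the charge on C2, the charge on C7, the charge on C6 and the charge on C5, all at the transition state. Along the path, the transition state is early in both members.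

Where does the step end? Each member closes to its ring, for bromine the ring `CC1=C(C#N)CC(Br)=CC1`. Here the reaction energy in electronic energy between the separate, relaxed molecules of the two sides at ωB97M-V/def2-TZVP//B3LYP-D3(BJ)/def2-SVP in the gas phase for the bromo member, -65.1 kcal/mol, is higher than that for the tert-butyl member, -67.1 kcal/mol.

A second pair of barriers comes from the method of the geometries: the barrier in electronic energy above the separated molecules at B3LYP-D3(BJ)/def2-SVP in the gas phase for the bromo member, 18.2 kcal/mol, is higher than that for the tert-butyl member, 13.6 kcal/mol.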